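`C[CH2:6][CH2:8][O:9][C:2](C)=[O:3]`

Trace with me the ring of atoms in which the bonds change: H6, C6, C8, O9, C2, O3, and back to H6. At the saddle point these six reacting atoms form a ring, and you can follow every change of this step by walking round it.

The reactant is `CCCOC(C)=O`, and with labels it reads `C[CH2:6][CH2:8][O:9][C:2](C)=[O:3]`. C6 carries H6 and is joined to C8. C8 is held by O9, O9 by C2, and C2 bears the carbonyl oxygen O3. What must happen to reach `[CH2:8]=[CH:6]C` and `C[C:2](=[O:9])[OH:3]`? H6-C6 breaks. H6-O3 forms. C8-O9 breaks. C6-C8 rises to a double bond, and that gives you the alkene. O9-C2 rises to a double bond, while C2-O3 drops to a single bond, and that gives you the acid, with O3 now holding the hydrogen. Here is the whole step with its labels: `C[CH2:6][CH2:8][O:9][C:2](C)=[O:3]>>C[CH:6]=[CH2:8].C[C:2](=[O:9])[OH:3]`.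

The geometries of the saddle point and of the minima on both sides were optimised at B3LYP-D3(BJ)/def2-SVP; every other functional you will hear of was then applied to those geometries. A word on bookkeeping before any energy: energies are given in electronic energy at B3LYP-D3(BJ)/def2-SVP in the gas phase, unless something else is named, and a barrier is counted from the reactant at its lowest located minimum.

How high is the climb into that ring at the geometry's own level? The calculation gives a 49.2 kcal/mol barrier in electronic energy above the reactant at its lowest located minimum at B3LYP-D3(BJ)/def2-SVP in the gas phase. And what do you get from the other functionals, taken one after another? As the calculation has it, on the geometries optimised at B3LYP-D3(BJ)/def2-SVP, the saddle point's and those of the minima on both sides, the barrier in electronic energy above the reactant at its lowest located minimum in the gas phase comes to 49.6 kcal/mol at B3LYP/def2-SVP, 51.1 kcal/mol at PBE0-D3(BJ)/def2-SVP, 54.1 kcal/mol at ωB97X-D/def2-SVP and 49.2 kcal/mol at B3LYP-D3(BJ)/def2-SVP.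

Now turn to the other side of the step. What does it cost to go from the ester to alkene plus acid? The calculation gives a reaction energy of 19.9 kcal/mol in electronic energy between the separate, relaxed molecules of the two sides at B3LYP-D3(BJ)/def2-SVP in the gas phase. With the dispersion term left out, it gives a reaction energy of 16.2 kcal/mol in electronic energy between the separate, relaxed molecules of the two sides at B3LYP/def2-SVP//B3LYP-D3(BJ)/def2-SVP in the gas phase. The next functional yields a reaction energy of 22.9 kcal/mol in electronic energy between the separate, relaxed molecules of the two sides at PBE0-D3(BJ)/def2-SVP//B3LYP-D3(BJ)/def2-SVP in the gas phase. The last one yields a reaction energy of 21.5 kcal/mol in electronic energy between the separate, relaxed molecules of the two sides at ωB97X-D/def2-SVP//B3LYP-D3(BJ)/def2-SVP in the gas phase.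

How much does the barrier move against the geometry's own level? Take the same order again. For the dispersion term, the calculation finds that at B3LYP-D3(BJ)/def2-SVP, in electronic energy, the D3(BJ) dispersion term moves the barrier, counted from the reactant at its lowest located minimum, by 0.4 kcal/mol, which counts as about the same. For the second functional, going from B3LYP-D3(BJ)/def2-SVP to PBE0-D3(BJ)/def2-SVP//B3LYP-D3(BJ)/def2-SVP, in electronic energy in the gas phase, raises the barrier, counted from the reactant at its lowest located minimum, by 1.9 kcal/mol. For the third, going from B3LYP-D3(BJ)/def2-SVP to ωB97X-D/def2-SVP//B3LYP-D3(BJ)/def2-SVP, in electronic energy in the gas phase, raises the barrier, counted from the reactant at its lowest located minimum, by 4.9 kcal/mol.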